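`C[CH2:9][C:2](=O)[NH:7][CH:5]=O`

On the carbonyl carbon C2 sits an ethyl group, attached through its methylene carbon C9; on the nitrogen N7, which also bears one hydrogen, sits a formyl group with its carbon C5, and N7 links C2 to C5: `C[CH2:9][C:2](=O)[NH:7][CH:5]=O>>C[CH2:9][CH:5]=O.O=[C:2]=[NH:7]`. In this step a carbon-carbon bond forms, a carbon-carbon bond breaks, a carbon-nitrogen bond breaks and a carbon-nitrogen single bond becomes a double bond; the steps of its class, steps that start from one molecule, taken from two public data sets and computed anew, all share this pattern of bonds between the same elements. The class takes in which changing bonds share an atom and leaves out all else in a structure; in size the members go up to 10 non-hydrogen atoms.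

What is the molecule on the left? It is an open-chain imide: one nitrogen carrying two carbonyl groups. Beyond the reacting atoms, C9 bears a methyl group, and C2 and C5 each hold an oxygen by a double bond.

Which bonds change? C9-C5 forms, a new carbon-carbon bond between the methylene carbon and the formyl carbon. C9-C2 breaks, and N7-C5 breaks as well. N7-C2 rises to a double bond. At the saddle point C9, C2, N7 and C5 form a ring of four atoms.

What comes out? One molecule gives two. C5, now bearing the ethyl group through the new bond to C9, is the aldehyde carbon of propanal, `CCC=O`. C2 now carries its oxygen and N7, each by a double bond, in isocyanic acid, `N=C=O`.

One level throughout, B3LYP-D3(BJ)/def2-SVP, geometries and harmonic frequencies included; 298.15 K, an ideal gas at 1 atm; in this class one molecule passes through the saddle point; each barrier is taken from the minimum at the reactant end of the path. A Gibbs free energy of activation adds to the electronic barrier the changes in zero-point energy, thermal enthalpy and, times minus the temperature, entropy. The electronic barrier of this step, 88.1 kcal/mol, becomes 84.9 kcal/mol in free energy: the correction amounts to -3.2 kcal/mol. Four in five of 151 counted steps of the class show a correction from -4.1 kcal/mol to -1.5 kcal/mol, median -3.0 kcal/mol; this step's correction lies inside that range. With 3.0 kcal/mol taken off, the electronic barrier met the barrier in free energy within 1.5 kcal/mol in at least four of five counted steps; the same serves for a further step of the class. Here: 88.1 kcal/mol less 3.0 kcal/mol leaves 85.1 kcal/mol, against 84.9 kcal/mol computed: 0.2 kcal/mol apart, inside the margin.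

How often such an estimate holds was counted on some computed cases of the class; for further cases it may hold less often.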